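The bonds to be made and broken can be read from the labels of `CC(C)(C)[C:9]1=[C:4](C)[N:2](C)[C:6](=[O:7])[C:3]1=O>>CC(C)(C)[C:9](/[C:4](C)=[N:2]/C)=[C:3]=O.[C-:6]#[O+:7]`.

As drawn, from left to right, this step is a loss of carbon monoxide from a pyrrole-2,3-dione to an imidoylketene.

What is the starting molecule? In `CC(C)(C)[C:9]1=[C:4](C)[N:2](C)[C:6](=[O:7])[C:3]1=O` a five-membered ring runs through N2, C6, C3, C9 and C4. N2 carries a methyl group and is bonded to both C6 and C4. C6 carries O7 as a carbonyl oxygen. C3, its neighbour in the ring, carries a second carbonyl oxygen, one without a label. C9 bears a tert-butyl group, C4 bears a methyl group, and the ring double bond joins these two carbons. None of the six labelled atoms bears a hydrogen.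

Which bonds break, and which form? N2-C6 breaks, and C6-C3 breaks. These two ring bonds are the only links that tie C6 to the ring, and C6 departs with O7 as `[C-:6]#[O+:7]`. No bond forms between atoms that are apart in the reactant. C6-O7 rises to a triple bond, and the small product has a formal negative charge on C6 and a formal positive charge on O7.

What becomes of the other four ring atoms? They remain bonded in the sequence N2, C4, C9, C3, now as the open chain of `C/[N:2]=[C:4](\C)[C:9](=[C:3]=O)C(C)(C)C`. N2-C4 rises to a double bond, with the methyl groups still on N2 and C4. C9-C4 drops to a single bond. C3-C9 rises to a double bond, and this gives the ketene unit: C3 bears its oxygen by a double bond, and C9 bears the tert-butyl group and the link to C4.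

Counted from the reactant at its lowest located minimum; in this class one molecule passes through the saddle point; all at B3LYP-D3(BJ)/def2-SVP, geometries and harmonic frequencies too, as an ideal gas at 298.15 K and 1 atm. Added here are the changes in zero-point energy and thermal enthalpy and the entropy term, which is minus the temperature times the change in entropy. 54.3 kcal/mol in electronic energy, 49.2 kcal/mol in free energy: a correction of -5.1 kcal/mol. By itself the entropy term is -2.4 kcal/mol: on one molecule's way to the saddle point, translation and nearly all rotation stay as they were. In the 176 reactions counted for this class the median correction is -4.8 kcal/mol, four in five from -5.5 kcal/mol to -4.2 kcal/mol; here it lies inside that range. A margin of 0.7 kcal/mol around the electronic barrier less 4.8 kcal/mol took in at least four in five of these reactions: keep it for a further reaction. Here: 54.3 kcal/mol less 4.8 kcal/mol leaves 49.5 kcal/mol, against 49.2 kcal/mol computed: 0.3 kcal/mol apart, inside the margin.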